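The bond to be made in this step lies between labelled carbons: `CC[C:1](C(=[OH+])[C:5](C)=[CH2:9])=[CH2:2]>>CC[C:1]1=C(O)[C+:5](C)[CH2:9][CH2:2]1`. The step drawn here, read from left to right, is a Nazarov cyclisation. One bond forms, C9-C2, and it joins two carbons that share no bond in the reactant. C9-C5 and C1-C2, both drawn as double bonds on the left, each drop to a single bond.

The reactant, `[CH2:9]=[C:5](C)C(=[OH+])[C:1](=[CH2:2])CC`, is a protonated ketone: the oxygen carries a hydrogen and the formal positive charge, and it is double-bonded to a carbon that has no label. That carbon stands between C1 and C5, and each of these two is the inner carbon of an alkene. C1 bears an ethyl group and is double-bonded to the methylene carbon C2. C5 bears a methyl group and is double-bonded to the methylene carbon C9. The two methylene ends carry no substituent beyond their two hydrogens each, and they are the atoms that meet. The chain C2, C1, the unlabelled carbon, C5, C9 holds five carbons, so joining its ends closes a ring.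

The product, `CC[C:1]1=C(O)[C+:5](C)[CH2:9][CH2:2]1`, is the five-membered carbocycle closed by the new C9-C2 bond, with C2 and C9 as adjacent ring methylene carbons. The formal positive charge now stands on C5, next to its methyl group. The unlabelled carbon now bears a hydroxyl group and a double bond to C1, which keeps its ethyl group. Reactant and product are isomers, and each carries one positive charge.

Both barriers are electronic energies in the gas phase, counted from the reactant at its lowest located minimum, on geometries from B3LYP-D3(BJ)/def2-SVP. 12.3 kcal/mol at B3LYP/def2-SVP, 12.1 kcal/mol at B3LYP-D3(BJ)/def2-SVP: this step's barrier moves by -0.2 kcal/mol between the two. For that change the class's median is -1.5 kcal/mol over 130 steps computed alike; eight of ten lie between -2.3 kcal/mol and -0.6 kcal/mol; this step lies over the upper end of that span. The barrier at B3LYP/def2-SVP with the class's median added came within 0.9 kcal/mol of the barrier at B3LYP-D3(BJ)/def2-SVP in eight of ten or more of these steps: allow for as much on a next step of the class. For this step the sum is 10.8 kcal/mol and the barrier at B3LYP-D3(BJ)/def2-SVP 12.1 kcal/mol: 1.3 kcal/mol apart, outside the allowance; with nothing added the two barriers lie 0.2 kcal/mol apart; this step is itself among the 130 steps counted.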